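What the forecaster had before it were the structures, the bonds that change, the level and the medium; what it lacked was any number from the calculation. The step as drawn is `Fc1cc(F)cc([C:6]#[N+:7][S-:9])c1.CC(C)(C)[C:2]#[CH:1]>>CC(C)(C)[c:2]1[s:9][n:7][c:6](-c2cc(F)cc(F)c2)[cH:1]1`. The step drawn here, read from left to right, is a 1,3-dipolar cycloaddition of a nitrile sulfide to an alkyne. Partner A is `Fc1cc(F)cc([C:6]#[N+:7][S-:9])c1`, which bears C6, N7 and S9, and partner B is `[CH:1]#[C:2]C(C)(C)C`, which bears C1 and C2. In the drawing, C6 carries the difluorophenyl ring and S9 is joined to N7. C1 is the terminal alkyne carbon with its hydrogen, and C2 carries the tert-butyl group. Two bonds form, C6-C1 and S9-C2. The product carries a five-membered ring.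

From these structures the forecaster reasoned that the tert-butyl group would screen C2 and leave C1 open. It reasoned that the difluorophenyl ring should make C6 the more electrophilic end of the dipole. Sulfur was thought to be the large, soft end. The forecaster judged C6 with C1 to be the best pairing, and it expected that bond to be fairly short at the transition state. S9-C2 should stay longer because the substituted carbon should be harder to reach, and sulfur as a third-row atom should have longer bonding distances. The forecaster thought partner A a fragile dipole of high energy. It expected the closure of the ring to make the reaction strongly downhill, and it concluded that the transition state should come early. It pictured the triple bonds as only slightly bent at that point. It assumed that dispersion would bind the partners in a complex before the step. The forecaster reasoned that the barrier above that complex should come from the entropy already lost on forming it and from the remaining distortion of the two linear partners, but it was mistaken about the entropy, since only entropy lost after the complex has formed adds to that barrier.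

The calculation opens with the course of the path. Along the path the bonds change in one stage. The optimised saddle point has C6-C1 measuring 2.25 Å at the transition state, and the forecast of 2.25 Å for C6-C1 came out exactly right, which counts as a hit. S9-C2 measuring 2.95 Å is what the sulfur side shows. The forecast of 2.65 Å for S9-C2 came out 0.30 Å too short. For comparison, the finished ring has C6-C1 measuring 1.44 Å at the product end of the path and S9-C2 measuring 1.74 Å.

Lengths alone leave the electronic side of the question open. The bond orders are of Wiberg's kind, in the IAO basis and the charges are IAO charges, at B3LYP-D3(BJ)/def2-SVP. The forming bonds carry a bond order of 0.25 for C6-C1 at the transition state and a bond order of 0.18 for S9-C2. The two multiple bonds of the partners stand at a bond order of 2.15 for C6-N7 and a bond order of 2.62 for C1-C2.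

How far have the forming bonds come at the saddle point? C6-C1 has covered 20% of the way to its product bond order, and S9-C2 has covered 15% of the way to its product bond order. On average the two forming bonds stand at 18% of their change in bond order, and beside this stands a synchronicity of 0.86 at the transition state. The blind forecast that the transition state would be early holds: this is an early transition state.

Energies come next. Unless something else is named, an energy here is a free energy (harmonic, 1 M) at B3LYP-D3(BJ)/def2-TZVP on geometries from B3LYP-D3(BJ)/def2-SVP in the gas phase, and a barrier is counted from the complex of the two partners. The frontier orbitals of the two partners are the first thing to look at. Partner A has the HOMO of partner A at -6.1 eV at B3LYP-D3(BJ)/def2-SVP and the LUMO of partner A at -2.4 eV at B3LYP-D3(BJ)/def2-SVP. Partner B has the HOMO of partner B at -7.3 eV at B3LYP-D3(BJ)/def2-SVP and the LUMO of partner B at 1.3 eV at B3LYP-D3(BJ)/def2-SVP. The gap from the HOMO of partner A to the LUMO of partner B at B3LYP-D3(BJ)/def2-SVP, 7.4 eV, is larger than the gap from the HOMO of partner B to the LUMO of partner A at B3LYP-D3(BJ)/def2-SVP, 4.9 eV.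

Across the whole step the calculation has a reaction energy of -66.9 kcal/mol in free energy (harmonic, 1 M) between the minima at the two ends of the path at B3LYP-D3(BJ)/def2-TZVP//B3LYP-D3(BJ)/def2-SVP in the gas phase. The saddle point can also be taken apart into its two partners. The electronic distortion energy of partner A at B3LYP-D3(BJ)/def2-SVP in the gas phase, 12.3 kcal/mol, is larger than that of partner B, 7.9 kcal/mol.

What remains is the height of the step above the complex, on the same optimised structures at each of several levels. The barrier in free energy (harmonic, 1 M) above the complex of the two partners in the gas phase, always with the saddle point and the minima on both sides as optimised at B3LYP-D3(BJ)/def2-SVP, comes to 15.4 kcal/mol at B3LYP-D3(BJ)/def2-SVP, 16.7 kcal/mol at B3LYP/6-31G(d), 14.6 kcal/mol at PBE0-D3(BJ)/def2-SVP, 20.0 kcal/mol at ωB97X-D/6-311+G(d,p) and 16.3 kcal/mol at B3LYP-D3(BJ)/def2-TZVP. The blind forecast of 19.0 kcal/mol for the barrier in free energy (harmonic, 1 M) above the complex of the two partners at B3LYP-D3(BJ)/def2-TZVP//B3LYP-D3(BJ)/def2-SVP in the gas phase came out 2.7 kcal/mol too high. For steps of this kind the more reliable ωB97M-V/def2-TZVP puts the reaction energy about 10 kcal/mol lower than B3LYP-D3(BJ)/def2-TZVP does, which would make it about -77 kcal/mol in free energy for this step.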